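I read the drawing. The reaction is `CC(=O)O/[CH:8]=[CH:1]/[CH:5]=[CH2:4].O=C[C:3](F)=[CH2:7]>>CC(=O)O[C@H:8]1[CH:1]=[CH:5][CH2:4][CH2:7][C@@:3]1(F)C=O`. The dienophile `[CH2:7]=[C:3](F)C=O` carries a fluorine and a formyl group on C3, and C7 is its methylene end. The diene `[CH2:4]=[CH:5]/[CH:1]=[CH:8]/OC(C)=O` carries an acetoxy group on C8, and C4 is its methylene end. The other diene is `[CH2:4]=[CH:5]/[CH:1]=[CH:8]/c1ccco1`. It has a 2-furyl group on C8. That is the one change. Two bonds form: C4-C7 and C8-C3. The product ring has six atoms. The varied group sits on C8, a reacting atom that takes a new bond.

The forecaster reasoned that the barrier would turn on how well the group on C8 lifts the diene's occupied orbital. The forecaster judged the acetoxy oxygen to be a moderate donor weakened by the pull of its acetyl carbonyl. The 2-furyl ring should lift that orbital further by pushing density through carbon into C8. Its size at C8 should cost less than this electronic gain. The forecaster concluded that the 2-furyl member would have the lower barrier. It guessed a size for the gap too.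

Energies are given in electronic energy at ωB97M-V/def2-TZVP//B3LYP-D3(BJ)/def2-SVP in the gas phase and a barrier is counted from the separated molecules, unless something else is named. The blind forecast that the 2-furyl member would have the lower barrier holds: the barrier in electronic energy above the separated molecules at ωB97M-V/def2-TZVP//B3LYP-D3(BJ)/def2-SVP in the gas phase for the acetoxy member, 16.9 kcal/mol, is higher than that for the 2-furyl member, 15.4 kcal/mol. On the size of the gap, the blind forecast of 2.0 kcal/mol for the gap by which the 2-furyl member would lie below the other, both barriers taken in electronic energy above the separated molecules at ωB97M-V/def2-TZVP//B3LYP-D3(BJ)/def2-SVP in the gas phase, came out 0.5 kcal/mol too large, which counts as a hit.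

Now the change itself. In the calculation, the barrier in electronic energy above the separated molecules at ωB97M-V/def2-TZVP//B3LYP-D3(BJ)/def2-SVP in the gas phase of the 2-furyl member lies 1.5 kcal/mol below that of the acetoxy member.

Next I open each transition state. I start with C8-C3, the bond on the atom that carries the varied group. C8-C3 at the transition state of the acetoxy member, 2.64 Å, is shorter than that bond at the transition state of the 2-furyl member, 2.69 Å.

Bond orders are Wiberg bond orders in the IAO basis, at B3LYP-D3(BJ)/def2-SVP. Next comes C4-C7, and with it the progress of both forming bonds. The two members are about the same in the C4-C7 distance and the mean share of their change in bond order that the two forming bonds have made, all at the transition state.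

Now I compare the two forming bonds within each member. At the transition state of the acetoxy member, C8-C3 is less advanced than C4-C7, and at the transition state of the 2-furyl member, C8-C3 is less advanced than C4-C7.

How evenly do the two bonds change? The acetoxy member has a synchronicity of 0.50 at the transition state of the acetoxy member. The 2-furyl member has a synchronicity of 0.45 at the transition state of the 2-furyl member.

Where on the path do these saddle points stand? The transition state is early in both members.

Where does the step end? The reaction energy in electronic energy between the separate, relaxed molecules of the two sides at ωB97M-V/def2-TZVP//B3LYP-D3(BJ)/def2-SVP in the gas phase for the 2-furyl member, -43.8 kcal/mol, is higher than that for the acetoxy member, -48.1 kcal/mol.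

One pair of barriers is left, and I set it down last. The barrier in electronic energy above the separated molecules at B3LYP-D3(BJ)/def2-SVP in the gas phase for the acetoxy member, 8.5 kcal/mol, is higher than that for the 2-furyl member, 6.7 kcal/mol.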